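`Br[C:3]([CH:9]=[CH2:8])=[CH2:6].N#Cc1ccc(C[CH:7]=[O:1])cc1`

Two bonds to make, C6-C7 and C8-O1, in this step: `Br[C:3]([CH:9]=[CH2:8])=[CH2:6].N#Cc1ccc(C[CH:7]=[O:1])cc1>>N#Cc1ccc(C[C@H:7]2[CH2:6][C:3](Br)=[CH:9][CH2:8][O:1]2)cc1`. Nothing drawn is lost outright, but C7-O1 drops to a single bond, C6-C3 drops to a single bond, C9-C8 drops to a single bond, and C3-C9 rises to a double bond. Reading the drawing: C3 carries the bromine, C6 is the methylene end on C3, C8 is the methylene end on C9, and C7 with O1 is the aldehyde group, joined through a methylene to the cyanophenyl ring. The new ring in the product holds six atoms: O1, C7, C6, C3, C9 and C8, with the bromine on C3 and the cyanobenzyl group on C7.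

The step drawn here, read from left to right, is a hetero-Diels-Alder reaction of a diene with a heterodienophile.

The saddle point and the minima on both sides were optimised at B3LYP-D3(BJ)/def2-SVP, in gas phase, and every other level in these notes is a single point on those geometries. At the saddle point the reacting atoms form a ring of six atoms, endo. Open questions: how high is the barrier at the geometry's own level, what is the reaction energy there, and what do the other levels give for each?

Energies are given in electronic energy at B3LYP-D3(BJ)/def2-SVP in the gas phase and a barrier is counted from the separated molecules, unless something else is named. The calculation puts the saddle point at a 16.9 kcal/mol barrier in electronic energy above the separated molecules at B3LYP-D3(BJ)/def2-SVP in the gas phase. Between the two sides it finds a reaction energy that comes to -30.4 kcal/mol in electronic energy between the separate, relaxed molecules of the two sides at B3LYP-D3(BJ)/def2-SVP in the gas phase.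

What does B3LYP/def2-SVP give, with the basis set kept and the functional changed? On those geometries the saddle point stands at a 28.7 kcal/mol barrier in electronic energy above the separated molecules at B3LYP/def2-SVP//B3LYP-D3(BJ)/def2-SVP in the gas phase. For the two sides it yields a reaction energy that comes to -23.5 kcal/mol in electronic energy between the separate, relaxed molecules of the two sides at B3LYP/def2-SVP//B3LYP-D3(BJ)/def2-SVP in the gas phase. Written as a shift, going from B3LYP-D3(BJ)/def2-SVP to B3LYP/def2-SVP//B3LYP-D3(BJ)/def2-SVP, in electronic energy in the gas phase, raises the barrier, counted from the separated molecules, by 11.8 kcal/mol.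

Next the basis sets, with the functional of the geometry's level kept. What does B3LYP-D3(BJ)/6-31G(d) give? The saddle point comes out at a 16.2 kcal/mol barrier in electronic energy above the separated molecules at B3LYP-D3(BJ)/6-31G(d)//B3LYP-D3(BJ)/def2-SVP in the gas phase. The two sides stand apart by a reaction energy that comes to -30.8 kcal/mol in electronic energy between the separate, relaxed molecules of the two sides at B3LYP-D3(BJ)/6-31G(d)//B3LYP-D3(BJ)/def2-SVP in the gas phase. As a shift, going from B3LYP-D3(BJ)/def2-SVP to B3LYP-D3(BJ)/6-31G(d)//B3LYP-D3(BJ)/def2-SVP, in electronic energy in the gas phase, moves the barrier, counted from the separated molecules, by 0.7 kcal/mol: the two values count as about the same.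

And B3LYP-D3(BJ)/def2-TZVP? Here the saddle point has a 21.5 kcal/mol barrier in electronic energy above the separated molecules at B3LYP-D3(BJ)/def2-TZVP//B3LYP-D3(BJ)/def2-SVP in the gas phase. The two sides come with a reaction energy that comes to -23.4 kcal/mol in electronic energy between the separate, relaxed molecules of the two sides at B3LYP-D3(BJ)/def2-TZVP//B3LYP-D3(BJ)/def2-SVP in the gas phase. For my notes, going from B3LYP-D3(BJ)/def2-SVP to B3LYP-D3(BJ)/def2-TZVP//B3LYP-D3(BJ)/def2-SVP, in electronic energy in the gas phase, raises the barrier, counted from the separated molecules, by 4.6 kcal/mol.

Then two other functionals, each with its own basis set. On the same geometries, M06-2X/6-31G(d) shows a 20.4 kcal/mol barrier in electronic energy above the separated molecules at M06-2X/6-31G(d)//B3LYP-D3(BJ)/def2-SVP in the gas phase. Its value for the two sides is a reaction energy that comes to -36.5 kcal/mol in electronic energy between the separate, relaxed molecules of the two sides at M06-2X/6-31G(d)//B3LYP-D3(BJ)/def2-SVP in the gas phase. Once again as a shift, going from B3LYP-D3(BJ)/def2-SVP to M06-2X/6-31G(d)//B3LYP-D3(BJ)/def2-SVP, in electronic energy in the gas phase, raises the barrier, counted from the separated molecules, by 3.5 kcal/mol.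

And what about ωB97X-D/def2-TZVP? The saddle point there carries a 24.6 kcal/mol barrier in electronic energy above the separated molecules at ωB97X-D/def2-TZVP//B3LYP-D3(BJ)/def2-SVP in the gas phase. Across the step comes a reaction energy that comes to -29.8 kcal/mol in electronic energy between the separate, relaxed molecules of the two sides at ωB97X-D/def2-TZVP//B3LYP-D3(BJ)/def2-SVP in the gas phase. Finally, going from B3LYP-D3(BJ)/def2-SVP to ωB97X-D/def2-TZVP//B3LYP-D3(BJ)/def2-SVP, in electronic energy in the gas phase, raises the barrier, counted from the separated molecules, by 7.7 kcal/mol.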